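Question: how does the ring of `CN1COC1` come apart into `C=NC` and `C=O`, and in what sequence do its bonds give way?

Start with what the drawn structures show. The reactant, with labels `C[N:2]1[CH2:6][O:3][CH2:5]1`, is a ring of four atoms: the nitrogen N2, the methylene carbon C6, the oxygen O3 and the methylene carbon C5, which closes back onto N2. N2 carries a methyl group outside the ring and has the two methylene carbons as ring neighbours. O3 sits across the ring from N2 and is bonded to the same two carbons. Each ring carbon thus stands between a nitrogen and an oxygen.

The products divide the ring into two pairs of atoms. N2 and C6 stay joined, and C6-N2 rises to a double bond in `C[N:2]=[CH2:6]`. O3 and C5 stay joined, and C5-O3 rises to a double bond in `[O:3]=[CH2:5]`. The two remaining ring bonds go: C5-N2 breaks and C6-O3 breaks. The reacting atoms form a ring of four atoms at the transition state.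

Three things are open. Do the two breaking bonds give way at one pace, or one after the other? Where on the path does the transition state lie? How high is the barrier?

Two conventions are needed on the way: by bond order is meant the Wiberg bond order in the IAO basis. For the energies, barriers are counted from the minimum at the reactant end of the path; unless something else is named they are given in electronic energy, in the gas phase, at B3LYP-D3(BJ)/def2-SVP.

Now walk from the reactant end. The place to stop is the top of the energy profile, and what to look at there is the pair of breaking bonds, each with its length and bond order. In the calculation, at 22% of the stretch of the path in which the bonds change the electronic energy at B3LYP-D3(BJ)/def2-SVP in the gas phase is 39.6 kcal/mol above the minimum at the reactant end of the path, with C5-N2 at 1.48 Å (bond order 0.92), C6-O3 at 2.04 Å (0.45). This is the saddle point itself, as the transition state comes at 22% of the stretch of the path in which the bonds change. Its height is the path's own barrier: the calculation gives a barrier in electronic energy above the minimum at the reactant end of the path at B3LYP-D3(BJ)/def2-SVP in the gas phase that comes to 39.6 kcal/mol. A single-point energy on the same geometries yields a barrier in electronic energy above the minimum at the reactant end of the path at ωB97M-V/def2-TZVP//B3LYP-D3(BJ)/def2-SVP in the gas phase that comes to 42.3 kcal/mol.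

The question of sequence can be put to the whole path as well as to its top. Which of the two breaking bonds changes ahead of the other? Computed over the whole course, along the path C5-N2 lags behind C6-O3.

What remains is the product end. There the things to check are how the two fragments stand to each other across the two former ring bonds, and where the energy lies against the starting ring. Close to the end, at 99% of the stretch of the path in which the bonds change the electronic energy at B3LYP-D3(BJ)/def2-SVP in the gas phase is 0.5 kcal/mol below the minimum at the reactant end of the path, with C5-N2 at 2.28 Å (bond order 0.16), C6-O3 at 2.92 Å (0.01).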